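Picture yourself with nothing but the drawing of `[N:4]#[C:5][CH2:1][C@H:3]1C[O:8]1` and the two fragments it is to become, `[C-:3]1=[O+:8]C1` and `[CH2:1]=[C:5]=[NH:4]`. The forecaster thought at once of a fragmentation in which C3 would give up two partners in a single event. What has to happen is plain from the structures. The ring carbon C3 carries H3 and the methylene carbon C1. C3-H3 breaks, C1-C3 breaks, and N4-H3 forms at the nitrogen of the cyano group. Count the atoms that take part: H3, C3, C1, C5, N4. They make a ring of five atoms. What remains of the epoxide is a three-membered ring whose carbon C3 has only two neighbours, drawn with a negative formal charge next to a positively charged O8.

How costly should that be? The forecaster reasoned that moving a hydrogen onto the nitrogen of a triple bond would sacrifice a strong bond for a cumulated one. It reasoned that a cyclic arrangement of five atoms should be poorly aligned for such a transfer. The forecaster argued that the divalent carbon left at C3 would have only the lone pair of the neighbouring oxygen to lean on, and, probably mistakenly, that this help would be weak (such a lone pair normally stabilises a singlet carbene strongly). It thought that no other group on C3 or C1 could spread the developing carbene character. The forecaster concluded that the reaction should cost a great deal of energy, and that the barrier should be very costly too.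

Where on the path would the transition state sit? The forecaster inferred that a step so demanding in energy should have a transition state looking like the products. It expected C3-H3 to be stretched a good way from its normal length. It expected N4-H3 to be only slightly beyond the length of an ordinary bond between nitrogen and hydrogen.

Now to the calculation, geometry before energy. You start from C3-H3 at 1.10 Å at the reactant end of the path and C1-C3 at 1.52 Å. At the saddle point the calculation gives lengths of 1.20 Å for N4-H3 and 1.60 Å for C3-H3 and 2.45 Å for C1-C3 at the transition state. For reference, the finished ketenimine has N4-H3 at 1.04 Å at the product end of the path.

How far have the bonds themselves changed? A word on conventions: bond orders are Wiberg bond orders in the IAO basis and charges are IAO charges, at B3LYP-D3(BJ)/def2-SVP. The calculation gives an N4-H3 bond order of 0.52 at the transition state, beside a C3-H3 bond order of 0.33 and a C1-C3 bond order of 0.29. On the two bonds that C3 gives up, the bond order of C3-H3 at the transition state, 0.33, and that of C1-C3, 0.29, are about the same. Expressed as progress, the three forming and breaking bonds have made 69% of their change in bond order on average at the transition state. The calculation also gives a synchronicity of 0.97 at the transition state, and along the path the bonds change in one stage. For the hydrogen in flight, along the path C3-H3 and N4-H3 change together.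

What about the bonds that stay but alter in character? At O8 the calculation finds a C3-O8 bond order of 1.34 at the transition state. In the fragment that departs it finds an N4-C5 bond order of 2.28 and a C5-C1 bond order of 1.54. You can look at the charges as well. H3 carries 0.14 e on H3 at the reactant end of the path and then 0.24 e on H3 at the transition state. For the nitrogen that receives it the calculation gives -0.23 e on N4 at the reactant end of the path and -0.36 e on N4 at the transition state.

Now you need energies, and here too a convention applies: unless something else is named, an energy here is an electronic energy at M06-2X/def2-TZVP on geometries from B3LYP-D3(BJ)/def2-SVP in the gas phase, and a barrier is counted from the minimum at the reactant end of the path. The calculation gives a reaction energy of 81.8 kcal/mol in electronic energy between the minima at the two ends of the path at M06-2X/def2-TZVP//B3LYP-D3(BJ)/def2-SVP in the gas phase. The climb to the saddle point comes out as a 95.2 kcal/mol barrier in electronic energy above the minimum at the reactant end of the path at M06-2X/def2-TZVP//B3LYP-D3(BJ)/def2-SVP in the gas phase.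

That leaves the guesses, taken one at a time. On the energy: the blind forecast of 78.0 kcal/mol for the barrier in electronic energy above the minimum at the reactant end of the path at M06-2X/def2-TZVP//B3LYP-D3(BJ)/def2-SVP in the gas phase came out 17.2 kcal/mol too low. On the place of the saddle point along the path: the blind forecast that the transition state would be late holds: this is a late transition state. On the new bond to nitrogen: the blind forecast of 1.15 Å for N4-H3 at the transition state came out 0.05 Å too short, which counts as a hit. On the bond that C3 gives up to let the hydrogen go: the forecast of 1.50 Å for C3-H3 came out 0.10 Å too short, which counts as a hit.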